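Which bonds change in the step `C/[C:8]([C:1](O)=[O:9])=[C:5](/C)N>>C[C:8]1=[C:1](O)[O:9][C:5]1(C)N`, and what barrier does it have? At the saddle point, C1, C8, C5 and O9 are the reacting atoms and form a ring of four atoms. Sorted by what happens to the bonds, this step stands with steps that start from one molecule, from a public data set, recomputed at one level, in which likewise a carbon-oxygen bond forms, a carbon-carbon single bond becomes a double bond, a carbon-carbon double bond becomes a single bond and a carbon-oxygen double bond becomes a single bond. In the steps of one class the same bonds change and the same ones share an atom; the members have at most 8 non-hydrogen atoms.

The reactant is an open-chain carboxylic acid with a carbon-carbon double bond between C8 and C5. Each end of that double bond carries two groups other than hydrogen. C8 bears a methyl group and the carboxyl carbon C1, while C5 bears a methyl group and a primary amino group. C1 bears a hydroxyl group and the carbonyl oxygen O9. In the reactant, the four atoms named above lie along an open chain running from O9 through C1 and C8 to C5, and neither C1, C8 nor C5 bears a hydrogen atom. The one new bond is C5-O9, which joins the carbonyl oxygen to the carbon bearing the amino group. C8-C5 drops to a single bond. C1-C8 rises to a double bond. C1-O9 drops to a single bond. The product is a four-membered ring of three carbons and one oxygen, with a hydroxyl group on its carbon-carbon double bond and with an amino group and a methyl group on its saturated carbon.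

In this class one molecule passes through the saddle point; its barriers here are measured from the minimum at the reactant end of the path, at B3LYP-D3(BJ)/def2-SVP, gas phase, on that level's own geometries and harmonic frequencies. The zero-point energy is the vibrational energy left at absolute zero; the saddle point's share less the starting point's is added to the electronic barrier. With zero-point energy the barrier of this step reads 43.5 kcal/mol, in electronic energy 44.2 kcal/mol: they differ by the correction, -0.7 kcal/mol. Among 108 steps of this class the correction runs from -1.6 kcal/mol to -0.3 kcal/mol in four cases of five, with -0.9 kcal/mol as its median; the step told here lies inside that range. To estimate a further step of this class, take 0.9 kcal/mol off its electronic barrier and expect to be within 0.7 kcal/mol, as for at least four in five counted steps. 44.2 kcal/mol less 0.9 kcal/mol leaves 43.3 kcal/mol; computed: 43.5 kcal/mol; the gap, 0.2 kcal/mol, lies inside the margin.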